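The step, with a bromophenyl imidazothiazole as the aryl halide, reads: `c1cn2c(-c3cc[c:1]([Br:3])cc3)csc2n1.[Cu:2]<-1([N:4]2CCCC2=O)<-[n]2c(-c3cc(cc[n]31)C(C)(C)C)cc(cc2)C(C)(C)C>>[Cu:2]<-1([Br:3])([c:1]2ccc(cc2)-c2n3c(sc2)ncc3)(<-[n]2c(cc(C(C)(C)C)cc2)-c2cc(cc[n]12)C(C)(C)C)[N:4]1C(=O)CCC1`. Begin at the imidazole ring of that molecule, which shares one nitrogen and one carbon with a thiazole ring. Move on to the thiazole carbon bonded to the shared nitrogen, which carries a benzene ring. At the far end of that benzene ring stands C1, and C1 is bonded to Br3. Cross then to the other molecule, whose centre is Cu2, bonded to N4 and to both ring nitrogens of its second ligand. N4 sits in its ring beside the carbonyl carbon, and the tert-butyl groups stand one to each pyridine ring. The ligands of Cu2 at the start include di-tert-butylbipyridine and a deprotonated pyrrolidinone. The step is an oxidative addition of an aryl halide to a neutral copper complex. As the drawing has it, Cu2-C1 and Cu2-Br3 form while C1-Br3 breaks. OrbMol v2 (a neural network potential) produced the energies and geometries.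

The drawing leaves several matters open, and the three points along the path settle them one at a time. How do the two molecules stand at the start? At the start the two molecules lie together as one complex. Does the aryl bromide already hold on to Cu2 there? The aryl halide is not yet bound to Cu2 at the start, and its approach is part of the climb. Which spin does the complex carry along the path? The complex was taken as a singlet throughout. What happens to the bond under attack, and how does the metal take up its new partners? C1-Br3 goes from 1.90 Å through 2.25 Å in the transition structure to 2.93 Å. Cu2-C1 is 2.04 Å at the saddle point and 1.90 Å in the product form, and Cu2-Br3 is 2.37 Å in the transition structure and 2.31 Å in the product form. Does N4 follow the change at the metal? At the transition state Cu2-N4 is 1.96 Å, in the product form 1.88 Å. What do the angles at Cu2 do between these points? The angle C1-Cu2-Br3 goes from 61° at the transition state to 88° in the product form, and the angle N4-Cu2-C1 is 93° in the transition state and 84° in the product form.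

OrbMol v2 aims to copy ωB97M-V/def2-TZVPD; a small network taught at that level on similar steps corrected the electronic energies. The electronic energies hold no zero-point energy. How much energy does the passage cost? The scale is gas-phase electronic energy, from the first minimum. The path crosses a saddle point 33.7 kcal/mol above the start. One conformer and arrangement of the partners was followed, and a lower one may exist. The second minimum sits 25.1 kcal/mol above the first, which leaves a return barrier of 8.6 kcal/mol. The remaining steps of the cycle were left out. At the end of this step one nitrogen of the chelating ligand is held only loosely by copper.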